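`CO[C:6](=O)[CH-:2][N+:1](C)(C)[C@H:5](C)[CH:8]=[CH2:4]>>CO[C:6](=O)[C@H:2]([CH2:4]/[CH:8]=[CH:5]/C)[N:1](C)C`

`CO[C:6](=O)[CH-:2][N+:1](C)(C)[C@H:5](CC#N)[CH:8]=[CH2:4]>>CO[C:6](=O)[C@H:2]([CH2:4]/[CH:8]=[CH:5]/CC#N)[N:1](C)C`

Read from left to right, both reactions drawn here are of one class: each is a [2,3]-sigmatropic rearrangement of an allylic sulfonium or ammonium ylide.

Both reactions share one reacting framework, carried by the methyl member and the cyanomethyl member alike. Each reactant is an ammonium ylide: N1 bears the formal positive charge and two methyl groups, and it is bonded to C2 and C5. C2 bears the formal negative charge, one hydrogen and a methyl ester group, whose carbonyl carbon is C6. C5 bears one hydrogen and is bonded to C8, and C8 is double-bonded to the terminal methylene carbon C4. In the same step, C4-C2 forms and C5-N1 breaks, while C8-C5 rises to a double bond and C4-C8 drops to a single bond. The one group that is changed sits directly on C5, a reacting atom that loses its bond to N1. It is a methyl group in the methyl member and a cyanomethyl group, a methylene carbon carrying a cyano group, in the cyanomethyl member. Each product is a neutral tertiary amine and a methyl ester: C2 holds the dimethylamino group, the ester group and C4, and C4 leads through C8 to C5 across a trans double bond, with the changed group at the end of that chain.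

A gap is called only where it is larger than 1.0 kcal/mol; each structure is the one optimised in the gas phase, with the solvent model added by a single-point calculation; the kind of energy and the level stay the same throughout: electronic energy, at B3LYP-D3(BJ)/def2-SVP; the two barriers have the same kind of zero: the reactant at its lowest located minimum.

In the gas phase one finds a barrier of 3.5 kcal/mol for the methyl member and of 8.6 kcal/mol for the cyanomethyl member, a gap of 5.1 kcal/mol with the methyl member as the lower.

In a conductor-like polarizable continuum model of toluene, the methyl member has a barrier of 4.8 kcal/mol and the cyanomethyl member one of 8.7 kcal/mol; the methyl member's is the lower by 3.9 kcal/mol.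

The methyl member's barrier moves by +1.3 kcal/mol from the gas phase to the conductor-like model of toluene, the cyanomethyl member's by +0.1 kcal/mol; taken as the cyanomethyl member's barrier less the methyl member's, the gap is +5.1 kcal/mol in the gas phase and +3.9 kcal/mol in the conductor-like model of toluene, a move of 1.2 kcal/mol.

With 30 pairs of 38 reactions of this class counted, a barrier's move has a median size of 0.4 kcal/mol, a gap's move one of 0.3 kcal/mol, and eight of ten gaps move by no more than 1.1 kcal/mol; taken over the 15 pairs whose gap is called in the gas phase: the same order in the conductor-like model of toluene in 13, the other order in none, too close to call in 2; this pair is among those counted.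

For a further pair of this class, the gap in the conductor-like model of toluene is estimated as the gap in the gas phase, plus or minus 1.1 kcal/mol in eight cases of ten; against a gap's 0.3 kcal/mol, a barrier's own median move is 0.4 kcal/mol: more, but not twice as much; how true the continuum model is lies outside these numbers.

Here the gap moves by 1.2 kcal/mol, which is beyond the allowance of 1.1 kcal/mol; the methyl member has the lower barrier in the gas phase and in the conductor-like model of toluene alike: the order holds.

How often such an estimate holds was counted on some computed cases of the class; for further cases it may hold less often.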